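Student: One saddle point, and yet I keep seeing several barriers quoted for it. Which number is the barrier?

Tutor: Begin with the bonds, and read them off the step as drawn: `C/[CH:5]=[CH:9]/[CH-:4][N+:2](c1ccc(C#N)cc1)=[CH2:7]>>C[C@H:5]1[CH2:7][N:2](c2ccc(C#N)cc2)[CH:4]=[CH:9]1`. C7-C5 is the new bond, and it forms between the methylene end on N2 and the carbon carrying the methyl group. No bond is drawn as broken outright. N2-C7 drops to a single bond, C9-C5 drops to a single bond, and C4-C9 rises to a double bond. The cyano-bearing aryl ring stays on N2 throughout, and the formal charges on N2 and C4 are gone in the product. The product holds a five-membered ring with one nitrogen in it.

As drawn, from left to right, this step is a 1,5-electrocyclisation of a C-vinyl azomethine ylide.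

That much comes from the drawing alone, and three questions remain open. How high is the barrier of this step? How does that number move when the energy is taken at other levels on the same geometries? And how does it move once a continuum stands in for a solvent?

To talk about a barrier at all, we have to fix our terms. Energies are given in electronic energy at ωB97M-V/def2-TZVP//B3LYP-D3(BJ)/def2-SVP in the gas phase and a barrier is counted from the reactant at its lowest located minimum, unless something else is named. With those terms, the calculation gives a 7.2 kcal/mol barrier above the reactant at its lowest located minimum, in electronic energy at ωB97M-V/def2-TZVP//B3LYP-D3(BJ)/def2-SVP in the gas phase.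

Now keep the structures as they are and change only the level. On the geometries optimised at B3LYP-D3(BJ)/def2-SVP, the saddle point's and those of the minima on both sides, the barrier in electronic energy above the reactant at its lowest located minimum in the gas phase comes to 8.4 kcal/mol at B3LYP-D3(BJ)/def2-SVP, 9.2 kcal/mol at B3LYP/6-31G(d), 7.9 kcal/mol at M06-2X/6-31G(d), 8.0 kcal/mol at ωB97X-D/6-311+G(d,p) and 7.2 kcal/mol at ωB97M-V/def2-TZVP.

Each of those values can be held against the first in that row, one at a time. Taking the oldest pairing, set against B3LYP-D3(BJ)/def2-SVP, B3LYP/6-31G(d)//B3LYP-D3(BJ)/def2-SVP moves the barrier, counted from the reactant at its lowest located minimum, by 0.8 kcal/mol: the two values count as about the same; both barriers are in electronic energy in the gas phase. Next, set against B3LYP-D3(BJ)/def2-SVP, M06-2X/6-31G(d)//B3LYP-D3(BJ)/def2-SVP moves the barrier, counted from the reactant at its lowest located minimum, by 0.5 kcal/mol: the two values count as about the same; both barriers are in electronic energy in the gas phase. And for the third comparison, set against B3LYP-D3(BJ)/def2-SVP, ωB97X-D/6-311+G(d,p)//B3LYP-D3(BJ)/def2-SVP moves the barrier, counted from the reactant at its lowest located minimum, by 0.4 kcal/mol: the two values count as about the same; both barriers are in electronic energy in the gas phase.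

Last come the continuum media. For the first solvent, the barrier, counted from the reactant at its lowest located minimum, moves by 0.3 kcal/mol on the way from the gas phase into a conductor-like polarizable continuum model of acetonitrile, at B3LYP-D3(BJ)/def2-SVP, in electronic energy: the two values count as about the same. With its second model, the barrier, counted from the reactant at its lowest located minimum, moves by 0.6 kcal/mol on the way from the gas phase into the SMD (solvation model based on density) continuum model of acetonitrile, at B3LYP-D3(BJ)/def2-SVP, in electronic energy: the two values count as about the same. Turning to the other solvent, the barrier, counted from the reactant at its lowest located minimum, moves by 0.2 kcal/mol on the way from the gas phase into a conductor-like polarizable continuum model of toluene, at B3LYP-D3(BJ)/def2-SVP, in electronic energy: the two values count as about the same. With its second model, the barrier, counted from the reactant at its lowest located minimum, moves by 0.2 kcal/mol on the way from the gas phase into the SMD (solvation model based on density) continuum model of toluene, at B3LYP-D3(BJ)/def2-SVP, in electronic energy: the two values count as about the same.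

So when you quote one of these values, quote its level and its medium with it.

Where does the step lead? The path ends with a reaction energy of -45.7 kcal/mol between the minima at the two ends of the path, in electronic energy at B3LYP-D3(BJ)/def2-SVP in the gas phase. The step has a reaction energy of -51.6 kcal/mol between the minima at the two ends of the path, in electronic energy at ωB97M-V/def2-TZVP//B3LYP-D3(BJ)/def2-SVP in the gas phase.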